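`O=[N+]([O-])c1cccc(/[C:8]([CH:10]=[CH2:11])=[CH:1]/[CH:4]=[CH:6]\[CH3:2])c1`

A benzene ring sits on C8, next to the reacting hydrogen's path, and carries a nitro group meta to C8. A methyl group, C2 with H2 among its three hydrogens, sits on C6 at one end of the chain, and the methylene end C11 of a vinyl group on C8 closes the other end. The reaction as drawn is `O=[N+]([O-])c1cccc(/[C:8]([CH:10]=[CH2:11])=[CH:1]/[CH:4]=[CH:6]\[CH3:2])c1>>O=[N+]([O-])c1cccc([C:8](=[CH:10]/[CH3:11])/[CH:1]=[CH:4]\[CH:6]=[CH2:2])c1`. The step drawn here, read from left to right, is a [1,7]-sigmatropic hydrogen shift.

The reactant is a conjugated triene: double bonds join C11 to C10, C8 to C1 and C4 to C6, in a chain of seven carbon atoms that runs from C11 to the saturated end C2. C10, C1, C4 and C6 each bear one hydrogen, and C8 bears the aryl ring. The double bond between C4 and C6 is drawn cis, with C1 and C2 on the same side. Across the double bond between C8 and C1, the atoms C10 and C4 stand cis, and the aryl ring stands trans to C4. H2 passes from one end of the chain to the other: H2-C2 breaks and H2-C11 forms. In the same step, C2-C6 rises to a double bond, C4-C1 rises to a double bond and C8-C10 rises to a double bond. C6-C4 drops to a single bond, C1-C8 drops to a single bond and C10-C11 drops to a single bond. The product is again a conjugated triene, with C2 as a methylene end, C11 as a methyl group on C10, and the aryl ring on C8 at the new double bond to C10.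

Barriers from the reactant at its lowest located minimum, in electronic energy, in the gas phase, on geometries optimised at B3LYP-D3(BJ)/def2-SVP. The barrier of this step: 23.6 kcal/mol at B3LYP/def2-SVP; 21.6 kcal/mol at B3LYP-D3(BJ)/def2-SVP; the move, -2.0 kcal/mol. Eight of ten of the 151 steps of its class computed alike show a move between -5.0 kcal/mol and -0.9 kcal/mol, with a median of -2.3 kcal/mol: this step lies inside that span. Add the class's median to a barrier at B3LYP/def2-SVP: in eight of ten or more of these steps the sum lay within 2.7 kcal/mol of the barrier at B3LYP-D3(BJ)/def2-SVP; on a next step of the class allow for as much. Tried on this step: 21.3 kcal/mol expected, 21.6 kcal/mol found at B3LYP-D3(BJ)/def2-SVP: off by 0.3 kcal/mol, inside the allowance.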